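At the reacting atoms of `Fc1cccc([NH2+:3][BH3-:1])c1.C/[CH:7]=[N:8]/C>>Fc1cccc([NH:3][BH2:1])c1.C[CH2:7][NH:8]C`, a meta-fluorophenyl ring sits on N3 and a methyl group sits on each of C7 and N8. As drawn, from left to right, this step is a transfer of two hydrogens from an amine borane to an imine.

What are the two molecules on the left? The amine borane joins N3 to B1 by a single bond. N3 bears the aryl ring and two hydrogens, one of them H3, and carries a formal positive charge. B1 bears three hydrogens, one of them H1, and carries a formal negative charge. The imine has C7 and N8 joined by a double bond, and C7 also bears one hydrogen.

Which bonds are gone and which are new? H1 passes from B1 to C7: B1-H1 breaks and H1-C7 forms. H3 passes from N3 to N8: H3-N3 breaks and H3-N8 forms. C7-N8 drops to a single bond.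

What stands on the right? One product is an aminoborane, drawn with no formal charge on N3 or B1; N3 bears the aryl ring and one hydrogen, and B1 bears two hydrogens. The other is ethylmethylamine, in which C7 is a methylene carbon between its methyl group and N8, and N8 bears the former H3 and its methyl group.

The two levels differ in how the energy is computed, not in the structures: the geometries are those of B3LYP-D3(BJ)/def2-SVP; electronic energies in the gas phase are used throughout; a reaction energy is the difference between the separate, relaxed molecules of the two sides. The reaction energy of this step is -31.5 kcal/mol at B3LYP-D3(BJ)/def2-SVP, -29.5 kcal/mol at B3LYP-D3(BJ)/def2-TZVP, a shift of +2.0 kcal/mol. Within the class, over 127 counted steps, the shift has a median of +1.1 kcal/mol, eight of ten from +0.5 kcal/mol to +1.8 kcal/mol; among those counted, this step lies over that span. For a further step of this class, add 1.1 kcal/mol to the value at B3LYP-D3(BJ)/def2-SVP, and the result estimates that step's reaction energy at B3LYP-D3(BJ)/def2-TZVP, usually to within 0.7 kcal/mol, that span's farthest reach from its median; the margin tells how well the one level can stand in for the other in this class, not how accurate either is. For this step the rule yields -31.5 kcal/mol plus 1.1 kcal/mol, that is -30.4 kcal/mol; the calculation at B3LYP-D3(BJ)/def2-TZVP has -29.5 kcal/mol; the difference, 0.9 kcal/mol, is outside the margin.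

How often such an estimate holds was counted on some computed cases of the class; for further cases it may hold less often.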